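`C/[CH:1]=[CH:9]/[CH-:8][N+:4]#[C:2]c1ccc([N+](=O)[O-])cc1>>C[C@@H:1]1[CH:9]=[CH:8][N:4]=[C:2]1c1ccc([N+](=O)[O-])cc1`

`COC(=O)c1ccc([C:2]#[N+:4][CH-:8]/[CH:9]=[CH:1]/C)cc1>>COC(=O)c1ccc([C:2]2=[N:4][CH:8]=[CH:9][C@H:1]2C)cc1`

One class holds both reactions shown: taken from left to right as drawn, either one is a 1,5-electrocyclisation of a C-vinyl nitrile ylide.

The single change between the two structures is the group at the para position of the aryl ring: a nitro group in the 4-nitrophenyl member, a methoxycarbonyl group in the 4-(methoxycarbonyl)phenyl member. On the left-hand side of each reaction stands one open chain, the nitrile ylide. The aryl ring sits on C2, C2 is triply bonded to N4, N4 is bonded to C8, C8 to C9, and C9 is doubly bonded to C1, which carries a methyl group. This chain has a formal positive charge on N4 and a formal negative charge on C8. The right-hand side of each reaction is one molecule with a five-membered ring that bears no formal charge. Its ring atoms are C1, C9, C8, N4 and C2. C2-C1 is the new bond, and it closes the ring. No pair of atoms bonded on the left-hand side is parted on the right-hand side. C9-C1 drops to a single bond, and C8-C9 rises to a double bond. The triple bond C2-N4 of the left-hand side is drawn as a double bond on the right-hand side. On both sides the changed group stands further off: C2 bears the aryl ring, and the group sits on the ring carbon para to the one bonded to C2, neither on an atom whose bonds change nor next to one.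

The structures of reactants and products were optimised once, at B3LYP-D3(BJ)/def2-SVP, and their harmonic frequencies come from that level too; which member has the lower, that is the more negative, reaction energy is said only for differences above 1.0 kcal/mol; what is compared throughout is the reaction energy at B3LYP-D3(BJ)/def2-SVP in the gas phase; right-hand side less left-hand side, taken between the reactant and the product, each at its lowest located minimum: that is either member's reaction energy; each free energy is that of ideal gases at 1 atm and 298.15 K. The 4-nitrophenyl member has a reaction energy of -39.5 kcal/mol in electronic energy, the 4-(methoxycarbonyl)phenyl member one of -39.8 kcal/mol; neither is named as the lower, since 0.3 kcal/mol is too close to call. The 4-nitrophenyl member's reaction energy in free energy amounts to -33.8 kcal/mol, the 4-(methoxycarbonyl)phenyl member's to -34.9 kcal/mol; the two differ by 1.1 kcal/mol, with the 4-(methoxycarbonyl)phenyl member the lower. The difference, the 4-(methoxycarbonyl)phenyl member's reaction energy less the 4-nitrophenyl member's, is what a formal exchange would cost or give: the 4-(methoxycarbonyl)phenyl member's reaction forwards together with the 4-nitrophenyl member's backwards. The shifts from electronic energy to free energy are +5.7 kcal/mol (the 4-nitrophenyl member) and +4.9 kcal/mol (the 4-(methoxycarbonyl)phenyl member); the difference was -0.3 kcal/mol and becomes -1.1 kcal/mol: a change of 0.8 kcal/mol. For this class the count runs over 121 pairs, which draw on 108 reactions: the median shift of a reaction energy is 3.9 kcal/mol in size, the median change of a difference 0.7 kcal/mol; eight in ten differences change by 1.1 kcal/mol or less; for the 82 pairs that can be ranked in electronic energy, the ranking in free energy is the same in 79, reversed in none and too close to call in 3; this pair was itself counted for the class. If a pair is a new one of this class, the difference in electronic energy is kept as the estimate in free energy, with 1.1 kcal/mol either way covering eight cases out of ten; in 79 of the 82 ranked pairs the lower member stays the same; one reaction energy alone shifts by 3.9 kcal/mol in the median, at least double the 0.7 kcal/mol of a difference; the counts compare one setting with the other and give no verdict on the harmonic treatment. Carried over unchanged, this pair's difference would be off by 0.8 kcal/mol, within the 1.1 kcal/mol allowed; and a ranking is possible in free energy (the 4-(methoxycarbonyl)phenyl member lower) but not in electronic energy.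

How often such an estimate holds was counted on some computed cases of the class; for further cases it may hold less often.

With the geometries unchanged, a better level, ωB97M-V/def2-TZVP, gives electronic reaction energies of -50.2 kcal/mol for the 4-nitrophenyl member and -49.2 kcal/mol for the 4-(methoxycarbonyl)phenyl member. In free energy, by the same corrections as above, they become -44.5 kcal/mol for the 4-nitrophenyl member and -44.3 kcal/mol for the 4-(methoxycarbonyl)phenyl member, so there the two reaction energies are too close to rank.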